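A: Start from `O=C1CC=C[C@@H](C(F)(F)F)O1`, with labels `O=[C:2]1[CH2:7][CH:1]=[CH:5][C@@H:8](C(F)(F)F)[O:3]1`. It is a six-membered lactone. The ring oxygen O3 is bonded to the carbonyl carbon C2 and to C8, and C8 bears the trifluoromethyl group. On the other side of C2 is the methylene C7, then the ring alkene C1-C5, which is joined back to C8.

B: So both atoms next to the alkene, C7 and C8, carry a bond to the carboxyl unit. What leaves?

A: Carbon dioxide, `O=[C:2]=[O:3]`. C7-C2 breaks and C8-O3 breaks. C7-C1 rises to a double bond, C5-C8 rises to a double bond, and C1-C5 drops to a single bond. O3-C2 rises to a double bond in the departing molecule. The carbon chain that remains is the diene `[CH2:7]=[CH:1]/[CH:5]=[CH:8]\C(F)(F)F`, with the trifluoromethyl group still on C8.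

B: Two ring bonds are cut in the same step, and one of them stands on the carbon with the trifluoromethyl group. How high is the barrier, and how does the number depend on the level chosen?

A: The convention comes ahead of any energy: barriers are counted from the reactant at its lowest located minimum; unless something else is named they are given in electronic energy, in the gas phase, at B3LYP-D3(BJ)/def2-SVP. The saddle point and the minima were optimised at B3LYP-D3(BJ)/def2-SVP, and the other levels are single points on those structures.

B: Then give me all four levels side by side.

A: For this loss of carbon dioxide, with the saddle point and the minima on both sides kept as optimised at B3LYP-D3(BJ)/def2-SVP, the barrier in electronic energy above the reactant at its lowest located minimum in the gas phase comes to 49.4 kcal/mol at B3LYP-D3(BJ)/def2-SVP, 49.9 kcal/mol at B3LYP/def2-SVP, 55.1 kcal/mol at PBE0-D3(BJ)/def2-SVP and 54.8 kcal/mol at ωB97X-D/6-311+G(d,p).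

B: And the energy of reaction at the geometry's own level?

A: The calculation gives a reaction energy of 2.9 kcal/mol in electronic energy between the separate, relaxed molecules of the two sides at B3LYP-D3(BJ)/def2-SVP in the gas phase.

B: With the dispersion term left out?

A: There the result is a reaction energy of -2.4 kcal/mol in electronic energy between the separate, relaxed molecules of the two sides at B3LYP/def2-SVP//B3LYP-D3(BJ)/def2-SVP in the gas phase.

B: The remaining two levels?

A: One single point yields a reaction energy of 10.0 kcal/mol in electronic energy between the separate, relaxed molecules of the two sides at PBE0-D3(BJ)/def2-SVP//B3LYP-D3(BJ)/def2-SVP in the gas phase. The other yields a reaction energy of 0.9 kcal/mol in electronic energy between the separate, relaxed molecules of the two sides at ωB97X-D/6-311+G(d,p)//B3LYP-D3(BJ)/def2-SVP in the gas phase.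

B: Back to the barrier. What does the dispersion term do to it?

A: As computed, at B3LYP-D3(BJ)/def2-SVP, in electronic energy, the D3(BJ) dispersion term moves the barrier, counted from the reactant at its lowest located minimum, by 0.4 kcal/mol, which counts as about the same.

B: And the shifts against the geometry's own level, in the same order?

A: For the former of the two, in electronic energy in the gas phase, the change from B3LYP-D3(BJ)/def2-SVP to PBE0-D3(BJ)/def2-SVP//B3LYP-D3(BJ)/def2-SVP raises the barrier, counted from the reactant at its lowest located minimum, by 5.6 kcal/mol.

B: And for the latter?

A: Here, in electronic energy in the gas phase, the change from B3LYP-D3(BJ)/def2-SVP to ωB97X-D/6-311+G(d,p)//B3LYP-D3(BJ)/def2-SVP raises the barrier, counted from the reactant at its lowest located minimum, by 5.3 kcal/mol.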